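The forecaster pictured a cycloaddition on seeing the structures, with a linear dipole adding across a triple bond in a single event. Partner A is `C[C:4]#[N+:9][S-:5]`, which bears C4, S5 and N9, and partner B is `[CH:3]#[C:7]OC`, which bears C3 and C7. The drawn product is a five-membered ring. C4-C3 and S5-C7 are the two new bonds. C4 carries a methyl group, and C7 carries a methoxy group. The forecaster reasoned that this ring should bring stabilisation and that the step should release a great deal of energy. The forecaster argued that a reactive and weakly bound dipole should meet a good partner in the methoxy-bearing triple bond. The barrier should stay moderate on that count, but the loss of translational and rotational freedom in a bimolecular event should add to it in free energy. The methoxy group was thought to polarise the triple bond, making C3 electron-rich and C7 electron-poor. The forecaster reasoned that C4 should be the electrophilic end of the dipole and that the C4-C3 contact should be the tighter of the two. The larger covalent radius of sulfur should also make S5-C7 distinctly longer than C4-C3 at the transition state, with both bonds still well short of their final lengths. The forecaster concluded that strong exothermicity and long forming bonds should place the transition state close to the separated reactants, early on the path.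

The calculation locates a saddle point with a single imaginary frequency of 385i cm-1, and along the path the bonds change in one stage. This structure has C4-C3 at 2.35 Å at the transition state, on the way to C4-C3 at 1.44 Å at the product end of the path. The blind forecast of 2.25 Å for C4-C3 at the transition state is 0.10 Å shorter than the calculated value and counts as a hit. On the sulfur side it has S5-C7 at 2.74 Å, on the way to S5-C7 at 1.75 Å at the product end of the path. The blind forecast of 2.55 Å for S5-C7 at the transition state is 0.19 Å shorter than the calculated value.

The energies come next. Energies are given in free energy (harmonic, 1 M) at ωB97M-V/def2-TZVP//B3LYP-D3(BJ)/def2-SVP in the gas phase, unless something else is named, and a barrier is counted from the separated molecules. For the whole step the computed balance is a reaction energy of -76.9 kcal/mol in free energy (harmonic, 1 M) between the separate, relaxed molecules of the two sides at ωB97M-V/def2-TZVP//B3LYP-D3(BJ)/def2-SVP in the gas phase. The electronic climb to the saddle point can be split between the two reacting molecules. The 11.4 kcal/mol of electronic energy to distort partner A, the 8.1 kcal/mol of electronic energy to distort partner B and the electronic interaction energy of -11.6 kcal/mol between them add up to the barrier of 7.9 kcal/mol in electronic energy above the separated molecules at B3LYP-D3(BJ)/def2-SVP in the gas phase. The electronic distortion energy of partner A at B3LYP-D3(BJ)/def2-SVP in the gas phase, 11.4 kcal/mol, is larger than that of partner B, 8.1 kcal/mol. The surrounding medium enters next. Going from the gas phase to the SMD (solvation model based on density) continuum model of toluene at B3LYP-D3(BJ)/def2-SVP, in electronic energy, raises the barrier, counted from the separated molecules, by 1.8 kcal/mol. Going from the gas phase to the SMD (solvation model based on density) continuum model of acetonitrile at B3LYP-D3(BJ)/def2-SVP, in electronic energy, raises the barrier, counted from the separated molecules, by 2.5 kcal/mol. Five levels then give the free-energy barrier on the same geometries. With the saddle point and the minima on both sides kept as optimised at B3LYP-D3(BJ)/def2-SVP, the barrier in free energy (harmonic, 1 M) above the separated molecules in the gas phase comes to 16.7 kcal/mol at B3LYP-D3(BJ)/def2-SVP, 22.3 kcal/mol at B3LYP/6-31G(d), 21.0 kcal/mol at M06-2X/6-311+G(d,p), 20.3 kcal/mol at ωB97X-D/def2-SVP and 20.1 kcal/mol at ωB97M-V/def2-TZVP. The blind forecast of 22.0 kcal/mol for the barrier in free energy (harmonic, 1 M) above the separated molecules at ωB97M-V/def2-TZVP//B3LYP-D3(BJ)/def2-SVP in the gas phase lies 1.9 kcal/mol over the calculated value and counts as a hit.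

How far have the bonds come at the saddle point? Bond orders are Wiberg bond orders in the IAO basis and charges are IAO charges, at B3LYP-D3(BJ)/def2-SVP. The forming bonds show a bond order of 0.20 for C4-C3 at the transition state and a bond order of 0.20 for S5-C7. The triple bonds of the partners, drawn between C4 and N9 and between C3 and C7, show a bond order of 2.25 for C4-N9 and a bond order of 2.52 for C3-C7. C4-C3 has covered 16% of the way to its product bond order, and S5-C7 has covered 17% of the way to its product bond order. At the transition state, S5-C7 and C4-C3 are about equally far along, with a synchronicity of 0.97 at the transition state. C4-C3 makes up 78% of the stretching of the two forming bonds in the imaginary mode, and S5-C7 makes up 22% of the stretching of the two forming bonds in the imaginary mode. Partner A has given up 0.07 e of charge at the transition state, and partner B has taken up 0.07 e of charge at the transition state. The two forming bonds have made 17% of their change in bond order on average at the transition state. The blind forecast that the transition state would be early holds: the saddle point is early.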